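`C[N:3]=[N+:8]=[N-:4].CC[C:7](C(=O)OC)=[CH2:6]`

Two bonds have to be made: N3-C6 forms and N4-C7 forms. No bond is broken outright in the drawing. The reaction is `C[N:3]=[N+:8]=[N-:4].CC[C:7](C(=O)OC)=[CH2:6]>>CC[C@@:7]1(C(=O)OC)[N:4]=[N:8][N:3](C)[CH2:6]1`.

What are the two molecules? The azide `C[N:3]=[N+:8]=[N-:4]` carries a methyl group on N3, then the central N8 with its formal positive charge, then the terminal N4 with its formal negative charge. The alkene `CC[C:7](C(=O)OC)=[CH2:6]` has a methylene end, C6, and a carbon C7 that bears both an ethyl group and a methyl ester group.

What does the product look like? In `CC[C@@:7]1(C(=O)OC)[N:4]=[N:8][N:3](C)[CH2:6]1` the atoms N3, N8, N4, C7 and C6 make up a five-membered ring. The formal charges are gone. C6-C7 drops to a single bond, and N3-N8 drops to a single bond. N4 and N8 stay joined by a double bond in the ring as drawn. C7 now has four different neighbours and is a stereocentre.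

What remains open? Where on the path does the transition state lie? How high is it? Do the bond changes come in one stage or in several? How far along the path does each of the two new bonds reach the middle of its change?

Some conventions are needed before any number. Throughout, by bond order is meant the Wiberg bond order in the IAO basis, by charge the IAO charge. Also, energies are given in electronic energy at B3LYP-D3(BJ)/def2-SVP in the gas phase, unless something else is named, and a barrier is counted from the complex of the two partners.

Where do the atoms stand at the reactant end of the path? The things to look at are the two gaps between nitrogen and carbon, and in the calculation at 2% of the stretch of the path in which the bonds change the electronic energy at B3LYP-D3(BJ)/def2-SVP in the gas phase is 8.7 kcal/mol above the complex of the two partners, with N3-C6 at 2.49 Å (bond order 0.07), N4-C7 at 2.68 Å (0.04).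

Where is the top? According to the computed path, the transition state lies at 42% of the stretch of the path in which the bonds change. There the reacting atoms form a ring of five atoms, with the ester carbonyl group s-cis to the reacting C6-C7 double bond. As for its character, judged by how far the bond changes have come, the transition state is early.

How high is the top? The path has a barrier in electronic energy above the complex of the two partners at B3LYP-D3(BJ)/def2-SVP in the gas phase that comes to 17.8 kcal/mol. A second treatment on the same geometry yields a barrier in electronic energy above the complex of the two partners at ωB97M-V/def2-TZVP//B3LYP-D3(BJ)/def2-SVP in the gas phase that comes to 21.0 kcal/mol.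

Does the path show one stage or several? The answer from the bond orders is that along the path the bonds change in one stage.

Where does each new bond reach the middle of its change? For the bond at the methylene end, N3-C6 is half changed at 48% of the stretch of the path in which the bonds change. For the bond at the substituted carbon, N4-C7 is half changed at 58% of that stretch.

What is left to look at is the product end, where the two nitrogen-carbon distances and the energy of the closed ring are of interest: at 100% of the stretch of the path in which the bonds change the electronic energy at B3LYP-D3(BJ)/def2-SVP in the gas phase is 13.1 kcal/mol below the complex of the two partners, with N3-C6 at 1.49 Å (bond order 0.95), N4-C7 at 1.63 Å (0.87).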